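`O=C[C:4]([CH:9]=[CH2:3])=[CH2:5].C[C:2](c1ccccc1)=[S:1]>>C[C@:2]1(c2ccccc2)[CH2:5][C:4](C=O)=[CH:9][CH2:3][S:1]1`

`N#C[C:4]([CH:9]=[CH2:3])=[CH2:5].C[C:2](c1ccccc1)=[S:1]>>C[C@@:2]1(c2ccccc2)[CH2:5][C:4](C#N)=[CH:9][CH2:3][S:1]1`

The pair shown is made of two reactions of a single class: each time, from left to right as drawn, a hetero-Diels-Alder reaction of a diene with a thiocarbonyl compound.

The single change between the two reactions is the group on C4: the formyl member has a formyl group there, the cyano member a cyano group. The left-hand side of each reaction holds two separate molecules. One is the diene, the carbon chain C5, C4, C9, C3 with double bonds between C5 and C4 and between C9 and C3. The other, shared by both members, is the thiocarbonyl compound, in which C2 carries a methyl group and a phenyl ring and is double-bonded to S1. The right-hand side holds one molecule, a six-membered ring of S1, C2, C5, C4, C9 and C3. In both members two new bonds appear on that side: C5-C2 forms, and C3-S1 forms. The double bonds of the left-hand side are gone: C5-C4 drops to a single bond, C9-C3 drops to a single bond, and C2-S1 drops to a single bond. C4-C9 rises to a double bond. The changed group stays attached to C4 on both sides, so it sits on an atom whose bonds change, as C4 is an end of both C5-C4 and C4-C9. C4 is bonded to C5, an end of the new bond C5-C2. The new bond C3-S1 lies further off, with C9 between C4 and C3.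

Both reaction energies are defined alike: the difference between the separate, relaxed molecules of the two sides, with the left-hand side subtracted; the structures of reactants and products were optimised once, at B3LYP-D3(BJ)/def2-SVP, and both levels use them; the four reaction energies are electronic energies, computed for the gas phase; lower means further towards the negative; at 1.0 kcal/mol or less apart, two reaction energies are too close to call.

The reaction energies at B3LYP-D3(BJ)/def2-SVP are -39.8 kcal/mol (the formyl member) and -37.0 kcal/mol (the cyano member); the formyl member's reaction energy is the lower of the two, by 2.8 kcal/mol.

Taken at ωB97M-V/def2-TZVP, the reaction energy is -43.6 kcal/mol in the formyl member's case and -40.5 kcal/mol in the cyano member's: a difference of 3.1 kcal/mol, and the formyl member lies lower.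

On paper, the cyano member's reaction forwards and the formyl member's backwards add up to an exchange, whose energy is the cyano member's reaction energy less the formyl member's.

On going from B3LYP-D3(BJ)/def2-SVP to ωB97M-V/def2-TZVP the reaction energy of the formyl member shifts by -3.8 kcal/mol, the one of the cyano member by -3.5 kcal/mol; the difference reads +2.8 kcal/mol at B3LYP-D3(BJ)/def2-SVP and +3.1 kcal/mol at ωB97M-V/def2-TZVP and so changes by 0.3 kcal/mol.

For this class the count runs over 32 pairs, which draw on 54 reactions: the median sizes are 3.8 kcal/mol for the shift of a reaction energy and 0.5 kcal/mol for the change of a difference; in eight pairs out of ten the change stays at 1.1 kcal/mol or less; a lower member is named at B3LYP-D3(BJ)/def2-SVP in 26 pairs; at ωB97M-V/def2-TZVP that member stays lower in 22, gives way in 1, and the call is too close in 3; the pairs counted for the class include this pair.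

On a further pair from this class, take the difference at ωB97M-V/def2-TZVP to be its value at B3LYP-D3(BJ)/def2-SVP: within 1.1 kcal/mol of that value eight times out of ten; the ranking is kept in 22 of 26 ranked pairs; a difference changes by 0.5 kcal/mol in the median, a reaction energy on its own shifts by 3.8 kcal/mol: at least twice as much; what is measured is the change of level, not the error of either level.

This pair's own difference changes by 0.3 kcal/mol between the two settings, within the rule's 1.1 kcal/mol; the ranking is the same both times: the formyl member lies lower at B3LYP-D3(BJ)/def2-SVP and at ωB97M-V/def2-TZVP.

How often such an estimate holds was counted on some computed cases of the class; for further cases it may hold less often.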